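A: The forecaster had the drawn structures and the list of bonds that change, along with the level and the medium. It had no number from the calculation, so no energy, no length and no bond order. The step as drawn: `CC(C)[C@@H:4](C)[CH2:5][O:8][CH:9]=[O:2]>>CC(C)[C:4](C)=[CH2:5].[O:8]=[CH:9][OH:2]`.

B: Read it off the drawing for me. What is attached to what?

A: C4 carries H4, a methyl group, an isopropyl group and C5. C5 is a methylene end joined to O8, O8 is joined to C9, and C9 carries one hydrogen and the carbonyl oxygen O2.

B: And what has to change?

A: H4-C4 breaks, H4-O2 forms and C5-O8 breaks. C4-C5 rises to a double bond, O8-C9 rises to a double bond, and C9-O2 drops to a single bond. At the transition state the reacting atoms form a ring of six atoms: C4, C5, O8, C9, O2 and H4. The step drawn here, read from left to right, is an ester pyrolysis (syn elimination of an acid from a carboxylic or carbonic ester).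

B: How did the forecaster reason toward a barrier from that?

A: The forecaster reasoned that H4 would come off a tertiary carbon. It argued that the alkyl groups on C4 should stabilise partial positive character there, which is probably mistaken, since in an ester pyrolysis that character usually builds on the carbon that loses the oxygen, here C5. It thought that the carbonyl oxygen of the formate would be a fairly basic acceptor for H4. From these points one would expect a barrier somewhat eased by the tertiary hydrogen.

B: And the geometry it expected at the saddle point?

A: The forecaster pictured C5 as a primary carbon carrying little charge. It reasoned that C5-O8 would have to stretch considerably to break. H4 should sit between C4 and O2 in a tight ring, and H4-C4 should be clearly lengthened.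

B: Where would that put the transition state along the path?

A: The forecaster judged that it would lie near the middle of the path and look neither clearly like the reactant nor clearly like the products.

B: Then on to the calculation. What does the step cost overall?

A: Energies are given in free energy (low modes after Grimme, 1 atm) at M06-2X/def2-TZVP//B3LYP-D3(BJ)/def2-SVP in the gas phase, unless something else is named, and a barrier is counted from the reactant at its lowest located minimum. The step as a whole carries a -0.4 kcal/mol reaction energy in free energy (low modes after Grimme, 1 atm) between the separate, relaxed molecules of the two sides at M06-2X/def2-TZVP//B3LYP-D3(BJ)/def2-SVP in the gas phase.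

B: And how high is the saddle point?

A: With the saddle point and the minima on both sides kept as optimised at B3LYP-D3(BJ)/def2-SVP, the barrier in free energy (low modes after Grimme, 1 atm) above the reactant at its lowest located minimum in the gas phase comes to 43.8 kcal/mol at B3LYP-D3(BJ)/def2-SVP, 46.1 kcal/mol at PBE0-D3(BJ)/def2-SVP, 45.1 kcal/mol at PBE0-D3(BJ)/def2-TZVP, 48.0 kcal/mol at ωB97M-V/def2-TZVP and 50.7 kcal/mol at M06-2X/def2-TZVP. The blind forecast of 41.0 kcal/mol for the barrier in free energy (low modes after Grimme, 1 atm) above the reactant at its lowest located minimum at M06-2X/def2-TZVP//B3LYP-D3(BJ)/def2-SVP in the gas phase lies 9.7 kcal/mol under the calculated value.

B: Now the geometry, starting from the hydrogen on C4.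

A: The optimised structure has H4-C4 at 1.10 Å at the reactant end of the path and H4-C4 at 1.28 Å at the transition state. The forecast of 1.38 Å for H4-C4 is 0.10 Å longer than the calculated value and counts as a hit. On the receiving side the path has H4-O2 at 1.36 Å and H4-O2 at 0.99 Å at the product end of the path.

B: What about the carbon-oxygen bond that breaks?

A: The calculation has C5-O8 at 1.44 Å at the reactant end of the path and C5-O8 at 2.04 Å at the transition state. The forecast of 2.05 Å for C5-O8 is 0.01 Å longer than the calculated value and counts as a hit. Charges are IAO charges and bond orders are Wiberg bond orders in the IAO basis, at B3LYP-D3(BJ)/def2-SVP.

B: Then give me the bonds at the saddle point in those terms.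

A: The three drawn changes stand as H4-O2 with a bond order of 0.32 at the transition state, H4-C4 with a bond order of 0.48 and C5-O8 with a bond order of 0.35. Elsewhere in the ring stand C4-C5 with a bond order of 1.34, O8-C9 with a bond order of 1.49 and C9-O2 with a bond order of 1.45.

B: And the charges on the hydrogen and on the oxygen that parts from C5?

A: For the hydrogen the calculation has 0.13 e on H4 at the reactant end of the path and 0.27 e on H4 at the transition state. For the oxygen it has -0.34 e on O8 at the reactant end of the path and -0.46 e on O8 at the transition state.

B: How far along the path does all this place the saddle point?

A: H4-O2 stands at 42% of its change in bond order, H4-C4 stands at 50% of its change in bond order and C5-O8 stands at 62% of its change in bond order. The three forming and breaking bonds have made 51% of their change in bond order on average, with a synchronicity of 0.90 at the transition state. The path has a single stage. The blind forecast that the transition state would be central holds: the transition state is central.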